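Student: What can I read off this step, bond by bond, before any number comes in?

Tutor: Start with what sits at the reacting atoms in `C[C:4](=[CH2:9])[CH-:2][N+:6](C(F)(F)F)=[CH2:8]>>C[C:4]1=[CH:2][N:6](C(F)(F)F)[CH2:8][CH2:9]1`: a trifluoromethyl group on N6, a methyl group on C4 and one hydrogen on C2, while C8 and C9 are both methylene ends. The step drawn here, read from left to right, is a 1,5-electrocyclisation of a C-vinyl azomethine ylide. The reactant, `[CH2:9]=[C:4](C)[CH-:2][N+:6](=[CH2:8])C(F)(F)F`, is an open chain with no ring, and it carries two formal charges, a plus on N6 and a minus on C2. Its two drawn double bonds are N6-C8 at one end of the chain and C4-C9 at the other, with C2 between them. The product, `C[C:4]1=[CH:2][N:6](C(F)(F)F)[CH2:8][CH2:9]1`, is a neutral molecule built around a five-membered ring that holds the nitrogen N6. The step has one molecule on the left and one on the right, with the same atoms in each. The new bond is C8-C9, and it closes the ring. No pair of bonded atoms comes apart as drawn. N6-C8 drops to a single bond, and C4-C9 drops to a single bond. C2-C4 rises to a double bond, and this double bond lies in the ring with the methyl group on its C4 end.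

In this class one molecule becomes another; the level is B3LYP-D3(BJ)/def2-SVP in the gas phase, for geometries and harmonic frequencies too; the two reaction energies told here are taken between the reactant and the product, each at its lowest located minimum, as the product side's energy less the reactant side's. This step has an electronic reaction energy of -52.9 kcal/mol; with zero-point energy it stands at -50.7 kcal/mol: a correction of +2.2 kcal/mol. Every vibration keeps some energy even at absolute zero, its zero-point energy; the number of molecules stays the same, so no free motion is traded for vibration: the correction comes from vibrations that have grown stiffer or softer. Whatever the class, over 14,077 computed steps in which one molecule becomes another, the largest with 26 non-hydrogen atoms, the corrections have their median at 0.0 kcal/mol; -0.9 kcal/mol to +1.8 kcal/mol holds four in five; for a step whose class is not counted, that gives: the electronic reaction energy as it stands, margin 1.8 kcal/mol. In this one class 124 steps are counted: median correction +2.1 kcal/mol, four fifths of them between +1.8 kcal/mol and +2.5 kcal/mol; this step lies inside that range. The class's rule gives a further step's reaction energy with zero-point energy as its electronic reaction energy plus 2.1 kcal/mol, give or take 0.4 kcal/mol, as far as that range reaches from the median; what the margin covers is the correction's spread, not the error of a reaction energy. Worked on this step, the rule by the count of molecules keeps -52.9 kcal/mol; computed: -50.7 kcal/mol; 2.2 kcal/mol apart, outside the count's margin of 1.8 kcal/mol. With the class's median instead, -52.9 kcal/mol plus 2.1 kcal/mol makes -50.8 kcal/mol, 0.1 kcal/mol away from the computed -50.7 kcal/mol, inside the class's margin of 0.4 kcal/mol; on this step the class's rule is the closer of the two.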